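Let us stand at the reactant end of the path and look at the molecule as drawn, `C[CH:7]1[C:2](=[O:5])CC(O)/[C:3]1=[N:8]/[H]`. You see a ring of five carbon atoms. C2 carries the carbonyl oxygen O5. Next to it in the ring is C7, which bears a methyl group. Next to C7 is C3, which carries the imine nitrogen N8, and N8 holds the hydrogen H8. The remaining two ring carbons, one of them with a hydroxyl group, take no part in the bond changes.

Now look at the product, `C/[CH:7]=[C:2](/CC(O)[C:3]#[N:8])[OH:5]`. What has to happen? The ring is open: C7-C3 breaks. The hydrogen has moved: N8-H8 breaks and O5-H8 forms. Around these three events the drawn multiple bonds shift. C3-N8 goes from a double to a triple bond and gives the cyano group, C2-C7 rises to a double bond, and C2-O5 drops to a single bond, so that the ketone has become an enol. Count the atoms involved: H8, N8, C3, C7, C2, O5. At the transition state these reacting atoms form a ring of six.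

That leaves you with questions which the drawings do not settle. How do the atoms stand where the bond changes begin? How high is the barrier, and where on the path does the top lie? Does the hydrogen leave N8 and reach O5 in one motion?

Two conventions are needed for what comes next. On energies, barriers are counted from the minimum at the reactant end of the path; unless something else is named they are given in electronic energy, in the gas phase, at B3LYP-D3(BJ)/def2-SVP. On bonding, the bond orders are of Wiberg's kind, in the IAO basis and the charges are IAO charges.

Start with the distance between H8 and O5 and with the ring bond next to them. In the calculation, 1% into the stretch of the path in which the bonds change, the electronic energy at B3LYP-D3(BJ)/def2-SVP in the gas phase stands at 34.9 kcal/mol above the minimum at the reactant end of the path; O5-H8 is 2.72 Å long (bond order 0.00), N8-H8 is 1.03 Å long (0.90), C7-C3 is 1.67 Å long (0.84).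

Where does the top of the path come? Computed along this stretch, the transition state comes at 61% of the stretch of the path in which the bonds change. How high is it? The top corresponds to a barrier of 72.6 kcal/mol in electronic energy above the minimum at the reactant end of the path at B3LYP-D3(BJ)/def2-SVP in the gas phase. A single-point energy on the same geometries gives a barrier of 76.2 kcal/mol in electronic energy above the minimum at the reactant end of the path at ωB97M-V/def2-TZVP//B3LYP-D3(BJ)/def2-SVP in the gas phase.

Now to the hydrogen. It has one bond to give up and one to make, and you can ask how the two events are timed. According to the bond orders, along the path N8-H8 and O5-H8 change together. And the ring bond compared with the new bond to oxygen? Here along the path O5-H8 lags behind C7-C3.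

Finally, go to the product end and look at the same three distances again: the hydrogen at its oxygen, the nitrogen it came from, and the two carbons that were once neighbours in the ring. There, 97% into the stretch of the path in which the bonds change, the electronic energy at B3LYP-D3(BJ)/def2-SVP in the gas phase stands at 41.5 kcal/mol above the minimum at the reactant end of the path; O5-H8 is 0.98 Å long (bond order 0.78), N8-H8 is 1.89 Å long (0.07), C7-C3 is 2.65 Å long (0.03).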